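In the five-membered ring `C[C:7]1=[CH:3]C[CH:9]=[CH:6]1` the methyl group stands on C7, which is joined to C3 on one side and to C6 on the other, and C6 is joined to C9. C3 and C9 are the two ends of this chain of four carbons, and a methylene group links them. In `N#C/[CH:2]=[CH:8]/C#N` each of the carbons C2 and C8 bears a cyano group, and the two groups lie trans across the double bond. To reach `C[C:7]1=[CH:6][C@@H:9]2C[C@H:3]1[C@H:2](C#N)[C@H:8]2C#N`, C3-C2 forms and C9-C8 forms. C3-C7, C6-C9 and C2-C8 each drop to a single bond, and C7-C6 rises to a double bond. The reacting atoms make up a ring of six atoms at the transition state.

The forecaster reasoned that the two cyano groups pull electron density from the alkene and let it interact strongly with the diene. It thought that the methyl group on C7 would help in the same direction. The forecaster argued that a cyclic diene has its two ends already close to each other, so that the cost of bringing it into shape should be small. A small cost from the methyl group was thought to offset part of this. For the reaction energy, the forecaster reasoned that two pi bonds would be traded for two sigma bonds in a sturdy bicyclic frame. It expected the lost conjugation of the cyano groups to count for little, and it expected the methyl group on the remaining double bond to give something back.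

A convention comes before any number: energies are given in electronic energy at ωB97M-V/def2-TZVP//B3LYP-D3(BJ)/def2-SVP in the gas phase, unless something else is named, and a barrier is counted from the separated molecules. For this saddle point the calculation finds a barrier of 8.6 kcal/mol in electronic energy above the separated molecules at ωB97M-V/def2-TZVP//B3LYP-D3(BJ)/def2-SVP in the gas phase. The blind forecast of 13.0 kcal/mol for the barrier in electronic energy above the separated molecules at ωB97M-V/def2-TZVP//B3LYP-D3(BJ)/def2-SVP in the gas phase lies 4.4 kcal/mol over the calculated value. The product side is reached with a -35.4 kcal/mol reaction energy in electronic energy between the separate, relaxed molecules of the two sides at ωB97M-V/def2-TZVP//B3LYP-D3(BJ)/def2-SVP in the gas phase. As for the energy released, the blind forecast of -31.0 kcal/mol for the reaction energy in electronic energy between the separate, relaxed molecules of the two sides at ωB97M-V/def2-TZVP//B3LYP-D3(BJ)/def2-SVP in the gas phase lies 4.4 kcal/mol over the calculated value.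

The same saddle point carries other numbers as well: on the geometries optimised at B3LYP-D3(BJ)/def2-SVP, the saddle point's and those of the minima on both sides, the barrier in electronic energy above the separated molecules in the gas phase comes to 3.7 kcal/mol at B3LYP-D3(BJ)/def2-SVP, 8.2 kcal/mol at M06-2X/def2-TZVP, 7.2 kcal/mol at ωB97X-D/def2-SVP and 8.6 kcal/mol at ωB97M-V/def2-TZVP. Counted as a shift, set against B3LYP-D3(BJ)/def2-SVP, M06-2X/def2-TZVP//B3LYP-D3(BJ)/def2-SVP raises the barrier, counted from the separated molecules, by 4.6 kcal/mol, both in electronic energy in the gas phase. Likewise, set against B3LYP-D3(BJ)/def2-SVP, ωB97X-D/def2-SVP//B3LYP-D3(BJ)/def2-SVP raises the barrier, counted from the separated molecules, by 3.5 kcal/mol, both in electronic energy in the gas phase. The medium is varied next. With acetonitrile, going from the gas phase to a conductor-like polarizable continuum model of acetonitrile at B3LYP-D3(BJ)/def2-SVP, in electronic energy, moves the barrier, counted from the separated molecules, by 0.6 kcal/mol, which counts as about the same, and going from the gas phase to the SMD (solvation model based on density) continuum model of acetonitrile at B3LYP-D3(BJ)/def2-SVP, in electronic energy, moves the barrier, counted from the separated molecules, by 0.5 kcal/mol, which counts as about the same. With toluene, going from the gas phase to a conductor-like polarizable continuum model of toluene at B3LYP-D3(BJ)/def2-SVP, in electronic energy, moves the barrier, counted from the separated molecules, by 0.3 kcal/mol, which counts as about the same. In the other model of toluene, going from the gas phase to the SMD (solvation model based on density) continuum model of toluene at B3LYP-D3(BJ)/def2-SVP, in electronic energy, raises the barrier, counted from the separated molecules, by 1.2 kcal/mol.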